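`CC(C)(C)[C@@H:7]1[CH2:9][C:4](=O)[O:6]1>>CC(C)(C)[CH:7]=[CH2:9].O=[C:4]=[O:6]`

`O=[C:4]1[CH2:9][C@H:7](c2ccc(Br)cc2)[O:6]1>>O=[C:4]=[O:6].Brc1ccc([CH:7]=[CH2:9])cc1`

As drawn, from left to right, either reaction is a loss of carbon dioxide from a beta-lactone ([2+2] cycloreversion to an alkene).

What stays the same in both reactions is the core: a four-membered lactone ring of three carbons and one oxygen, with a carbonyl group on the ring and one substituent. Going round the ring, O6 is the ring oxygen, C4 the carbonyl carbon, C9 the methylene carbon, and C7 the carbon that holds the substituent and one hydrogen; C7 is bonded to O6, which closes the ring. The same two ring bonds break in the tert-butyl member and the 4-bromophenyl member: C9-C4 and C7-O6. That cuts the ring into two fragments. Of the remaining ring bonds, C9-C7 rises to a double bond, and O6-C4 rises to a double bond. The one group that is changed stands directly on C7, an atom whose bond to O6 is lost. In the tert-butyl member, C7 carries a quaternary carbon with three methyl groups; in the 4-bromophenyl member, it carries a benzene ring with bromine para to C7. Each reaction gives carbon dioxide, built from C4, O6 and the carbonyl oxygen, and a terminal alkene that keeps the changed group on C7.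

The barriers are given at B3LYP-D3(BJ)/def2-SVP, in the gas phase, all of them; no structure is optimised anew for the other kind of energy: geometries and harmonic frequencies are those of B3LYP-D3(BJ)/def2-SVP; the zero of both barriers is the reactant at its lowest located minimum; at 1.0 kcal/mol or less a gap counts as too close to call; the free energies are for 298.15 K, each molecule taken as an ideal gas at 1 atm.

In electronic energy one finds a barrier of 36.3 kcal/mol for the tert-butyl member and of 32.0 kcal/mol for the 4-bromophenyl member: the 4-bromophenyl member has the lower barrier, by 4.3 kcal/mol.

The barriers in free energy are 33.3 kcal/mol for the tert-butyl member and 29.1 kcal/mol for the 4-bromophenyl member; between the two lies a gap of 4.2 kcal/mol, the 4-bromophenyl member being the lower.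

With the change of the kind of energy the tert-butyl member's barrier moves by -3.0 kcal/mol and the 4-bromophenyl member's by -2.9 kcal/mol; the gap between the two, counted as the 4-bromophenyl member's barrier less the tert-butyl member's, changes from -4.3 kcal/mol to -4.2 kcal/mol, by 0.1 kcal/mol.

Over 196 counted pairs, made of 106 reactions of this class, by size, the median move is 3.1 kcal/mol for a barrier and 0.3 kcal/mol for a gap, and eight gaps of ten move by 0.7 kcal/mol or less; the order that is called in electronic energy, in 151 pairs, stands in free energy in 142, is turned round in none and is too close to call in 9; this pair is one of those counted.

When a further pair of the class is taken up, the estimate of the gap in free energy is the gap in electronic energy, to within 0.7 kcal/mol in eight cases of ten; against a gap's 0.3 kcal/mol, a barrier's own median move is 3.1 kcal/mol: twice as much or more; none of these numbers says how accurate the harmonic treatment is.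

Here the gap moves by 0.1 kcal/mol, which is within the allowance of 0.7 kcal/mol; the pair's order holds: the 4-bromophenyl member has the lower barrier in electronic energy and in free energy.

How often such an estimate holds was counted on some computed cases of the class; for further cases it may hold less often.

The electronic barriers are better taken from ωB97M-V/def2-TZVP, which on the same geometries gives 40.8 kcal/mol for the tert-butyl member and 39.2 kcal/mol for the 4-bromophenyl member.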